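`C[SiH:8](C)[CH2:1][CH:9]=[O:3]>>C[SiH:8](C)[O:3][CH:9]=[CH2:1]`

`CCO[C:9](=[O:3])[CH2:1][SiH:8](C)C>>CCO[C:9]([O:3][SiH:8](C)C)=[CH2:1]`

Each of the two reactions drawn here, read from left to right, is a 1,3-shift of a silyl group from carbon to oxygen.

The single change between the two structures is the group on C9: a hydrogen atom in the hydrogen member, an ethoxy group in the ethoxy member. The reactant of the hydrogen member is an aldehyde and that of the ethoxy member an ethyl ester. In both, C9 is the carbonyl carbon, double-bonded to O3 and single-bonded to the methylene carbon C1, and C1 carries the silicon atom Si8, which bears one hydrogen and two methyl groups. In both reactions the Si8-O3 bond forms and the Si8-C1 bond breaks, C9-O3 drops to a single bond and C1-C9 rises to a double bond. The changed group sits on C9, next to O3 and C1, the two atoms that gain and lose the bond to Si8. The hydrogen member's product is a silyl enol ether; the ethoxy member's is a silyl ketene acetal, with the ethoxy group and the silyloxy group on C9.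

For either member a barrier is the height above the reactant at its lowest located minimum; at 1.0 kcal/mol or less a gap counts as too close to call; each structure is optimised at B3LYP-D3(BJ)/def2-SVP, and the harmonic frequencies are computed on it at the same level; every barrier below is computed at B3LYP-D3(BJ)/def2-SVP in the gas phase; 298.15 K and 1 atm, ideal gas, are the conditions of the free energies.

The hydrogen member comes to a barrier of 35.0 kcal/mol in electronic energy, the ethoxy member to one of 38.4 kcal/mol; between the two lies a gap of 3.4 kcal/mol, the hydrogen member being the lower.

The hydrogen member's barrier stands at 35.3 kcal/mol and the ethoxy member's at 39.2 kcal/mol in free energy, a gap of 3.9 kcal/mol with the hydrogen member as the lower.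

With the change of the kind of energy the hydrogen member's barrier moves by +0.3 kcal/mol and the ethoxy member's by +0.8 kcal/mol: the gap (the ethoxy member's barrier less the hydrogen member's) goes from +3.4 kcal/mol to +3.9 kcal/mol and so moves by 0.5 kcal/mol.

With 196 pairs of 185 reactions of this class counted, the median size of a barrier's move is 0.4 kcal/mol, that of a gap's move 0.5 kcal/mol; 0.9 kcal/mol or less holds for eight of ten gaps; 127 of the pairs have a gap that is called in electronic energy: in free energy the order is kept in 105 of these, turned round in none and too close to call in 22; the count holds this pair too.

For a further pair of this class, the gap in free energy is estimated as the gap in electronic energy, plus or minus 0.9 kcal/mol in eight cases of ten; the barriers themselves move no further in this class: 0.4 kcal/mol in the median against 0.5 kcal/mol; how true the harmonic treatment is lies outside these numbers.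

This pair's own move of the gap, 0.5 kcal/mol, lies within the 0.9 kcal/mol of eight in ten; and the order stands: the lower barrier is the hydrogen member's in electronic energy and in free energy.

How often such an estimate holds was counted on some computed cases of the class; for further cases it may hold less often.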